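`O=[N+]([O-])/[CH:4]=[CH:5]/[CH:7]=[CH2:3].NC(=O)[CH:8]=[CH2:9]>>NC(=O)[C@@H:8]1[C@H:4]([N+](=O)[O-])[CH:5]=[CH:7][CH2:3][CH2:9]1`

`O=[N+]([O-])/[CH:4]=[CH:5]/[CH:7]=[CH2:3].O=C[CH:8]=[CH2:9]>>O=C[C@@H:8]1[C@H:4]([N+](=O)[O-])[CH:5]=[CH:7][CH2:3][CH2:9]1`

Read from left to right, both reactions drawn here are of one class: each is a Diels-Alder reaction.

Both reactions start from the same diene, a four-carbon chain running C3, C7, C5, C4, with a methylene end at C3 and a nitro group on C4. Its partner in each case is an alkene with one substituent: C8 is double-bonded to the methylene carbon C9, and the substituent stands on C8. In both reactions C3-C9 forms and C4-C8 forms, so each end of the diene is joined to one alkene carbon, and no bond breaks. C5-C4 drops to a single bond, C3-C7 drops to a single bond, C9-C8 drops to a single bond, and C7-C5 rises to a double bond. The one group that is changed stands on C8. The carbamoyl member has a carbamoyl group there, a carbonyl carbon bearing an amino group; the formyl member has a formyl group, a carbonyl carbon bearing a hydrogen. C8 is itself a reacting atom, one that gains a bond, so the changed group sits directly on a reacting atom. Each product is a six-membered carbocycle with C7-C5 as its double bond, the nitro group on C4, the changed group on the neighbouring C8, and C3 and C9 as adjacent methylene carbons.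

No structure is optimised anew in the solvent model: the geometries are the gas-phase ones; electronic energy and the level B3LYP-D3(BJ)/def2-SVP hold for every barrier here; no lower barrier is named where the two lie within 1.0 kcal/mol; the zero of both barriers is the separated molecules. In the gas phase one finds a barrier of 5.6 kcal/mol for the carbamoyl member and of 8.6 kcal/mol for the formyl member: the two lie 3.0 kcal/mol apart, and the carbamoyl member has the lower barrier. The carbamoyl member comes to a barrier of 8.8 kcal/mol in a conductor-like polarizable continuum model of acetonitrile, the formyl member to one of 9.1 kcal/mol; the gap, 0.3 kcal/mol, is too close to call. The carbamoyl member's barrier moves by +3.2 kcal/mol from the gas phase to the conductor-like model of acetonitrile, the formyl member's by +0.5 kcal/mol; taken as the formyl member's barrier less the carbamoyl member's, the gap is +3.0 kcal/mol in the gas phase and +0.3 kcal/mol in the conductor-like model of acetonitrile, a move of 2.7 kcal/mol. Across 3,459 counted pairs of 3,704 reactions in this class, by size, the median move is 0.8 kcal/mol for a barrier and 0.4 kcal/mol for a gap, and eight gaps of ten move by 1.0 kcal/mol or less; counted over the 2,014 pairs whose gap is called in the gas phase: the same order in the conductor-like model of acetonitrile in 1,714, the other order in 3, too close to call in 297; this pair is one of those counted. With a further pair of the class in view, the estimate of the gap in the conductor-like model of acetonitrile is the gap in the gas phase, to within 1.0 kcal/mol in eight cases of ten; the barriers themselves move at least twice as far: 0.8 kcal/mol in the median against 0.4 kcal/mol; how true the continuum model is lies outside these numbers. This pair's gap moves by 2.7 kcal/mol, beyond the 1.0 kcal/mol that eight of ten keep; the order of the two is called in the gas phase and too close to call in the conductor-like model of acetonitrile.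

How often such an estimate holds was counted on some computed cases of the class; for further cases it may hold less often.

On the same geometries the more reliable ωB97M-V/def2-TZVP gives gas-phase barriers of 13.7 kcal/mol for the carbamoyl member and 16.0 kcal/mol for the formyl member.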